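`Clc1ccc([CH:3]=[N+:2]=[N-:4])cc1.N#CC[C:5]#[CH:6]>>N#CC[C:5]1=[CH:6][N:4]=[N:2][C@@H:3]1c1ccc(Cl)cc1`

`Clc1ccc([CH:3]=[N+:2]=[N-:4])cc1.FC(F)[C:5]#[CH:6]>>FC(F)[C:5]1=[CH:6][N:4]=[N:2][C@H:3]1c1ccc(Cl)cc1`

The pair shown is made of two reactions of a single class: from left to right as drawn, a 1,3-dipolar cycloaddition of a diazo compound to an alkyne each time.

One group is all that separates the two drawings: the cyanomethyl member carries a cyanomethyl group where the difluoromethyl member carries a difluoromethyl group. The left-hand side of each reaction holds two molecules. One is the same diazo compound in both: C3 bears a hydrogen and a chlorophenyl ring and is double-bonded to N2, which is double-bonded to N4, with a formal plus charge on N2 and a formal minus charge on N4. The other is a terminal alkyne, with C5 triple-bonded to C6 and a hydrogen on C6. The right-hand side of each reaction holds one molecule, built on a ring of five atoms: C3, N2, N4, C6 and C5. Two bonds form, C3-C5 and N4-C6. C3-N2 drops to a single bond. C5-C6, a triple bond on the left-hand side, is a double bond on the right-hand side. The formal charges on N2 and N4 are gone from the drawing. The changed group is bonded directly to C5 on both sides, so it sits on an atom whose bonds change. On the right-hand side, that atom is a ring carbon bonded to C3 and C6.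

The level B3LYP-D3(BJ)/def2-SVP and the gas phase are common to the four reaction energies; reaction energies are ranked with their signs, the more negative being the lower, and not ranked at 1.0 kcal/mol or less apart; reactants and products keep the structures optimised at B3LYP-D3(BJ)/def2-SVP, where their harmonic frequencies are computed as well; a reaction energy is, for both members, the difference between the separate, relaxed molecules of the two sides, left-hand side subtracted from right-hand side; the conditions behind a free energy are an ideal gas at 1 atm for each molecule, and 298.15 K; both reactions join two molecules into one; the entropy lost with the free motion of two molecules enters only the free energy, with a plus sign.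

For the reaction energy in electronic energy the calculation returns -51.8 kcal/mol for the cyanomethyl member and -53.8 kcal/mol for the difluoromethyl member; the difluoromethyl member's reaction energy is the lower of the two, by 2.0 kcal/mol.

In free energy, -34.1 kcal/mol is computed as the reaction energy of the cyanomethyl member, -36.0 kcal/mol as that of the difluoromethyl member, so that the difluoromethyl member lies 1.9 kcal/mol lower.

Subtracting the cyanomethyl member's reaction energy from the difluoromethyl member's gives the energy of a formal exchange: the difluoromethyl member's reaction forwards, the cyanomethyl member's backwards.

On going from electronic energy to free energy the reaction energy of the cyanomethyl member shifts by +17.7 kcal/mol, the one of the difluoromethyl member by +17.8 kcal/mol; with its sign, the difference is -2.0 kcal/mol before and -1.9 kcal/mol after the change, 0.1 kcal/mol apart.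

For 329 pairs from 315 reactions of the class, by size, reaction energies shift by 17.5 kcal/mol in the median and differences change by 0.5 kcal/mol; eight in ten differences change by no more than 1.3 kcal/mol; of 261 pairs with a lower member in electronic energy, that member is still the lower in free energy in 231, the other one in none, and the call is too close in 30; this pair is part of that count.

For one more pair from the class, the difference in free energy can be put equal to the one in electronic energy, a rule that is off by 1.3 kcal/mol or less eight times out of ten; the ranking is kept in 231 of 261 ranked pairs; single reaction energies are shifted at least twice as much, 17.5 kcal/mol against 0.5 kcal/mol in the median; agreement between the two settings is counted; the accuracy of the harmonic treatment is a separate matter.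

Carried over unchanged, this pair's difference would be off by 0.1 kcal/mol, within the 1.3 kcal/mol allowed; the difluoromethyl member stays the lower member, in electronic energy and in free energy.

How often such an estimate holds was counted on some computed cases of the class; for further cases it may hold less often.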